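Question: how does the bicyclic ketone `O=C1CO[C@H]2C[C@@H]12` come apart into formaldehyde, cyclopropene and carbon monoxide, and what does the path cost?

Start from the structure with its labels, `C1[C@@H:1]2[O:5][CH2:4][C:7](=[O:2])[C@H:3]12`. A ring of five atoms shares one edge with a cyclopropane. That edge is C1-C3. The carbonyl carbon C7 carries O2 and sits between the cyclopropane carbon C3 and the methylene carbon C4. The ether oxygen O5 links C4 to the other cyclopropane carbon, C1. The products are `[CH2:4]=[O:5]`, `[CH:3]1=[CH:1]C1` and `[C-:7]#[O+:2]`. To reach them, C7-C3 breaks, O5-C1 breaks and C7-C4 breaks. C1-C3 rises to a double bond inside the three-membered ring, C4-O5 rises to a double bond in the formaldehyde, and C7-O2 rises to a triple bond in the carbon monoxide. The reacting atoms C1, O5, C4, C7 and C3 form the ring of five that opens.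

What would one expect from these structures alone? The forecaster reasoned that three sigma bonds must be cut and that the products are a poor sink, so it expected the transition state to be late. The forecaster argued that C4 could lean on the lone pairs of the neighbouring O5 as its bond to C7 lengthens. It reasoned that C3 would have no such help, so C7-C4 should change before C7-C3. The forecaster pictured a path in two stages past a single saddle, in which C7-C4 would loosen along with O5-C1 and the rupture of C7-C3 would come afterwards. From the number of bonds cut and the nature of the products, a costly climb was expected.

Now the path itself, from the reactant end. Two conventions come beforehand. For the energies, what follows is electronic energy at B3LYP-D3(BJ)/def2-SVP in the gas phase wherever nothing else is named, with each barrier counted from the minimum at the reactant end of the path. For the bonds, the bond orders are of Wiberg's kind, in the IAO basis.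

The place to look is the middle of the stretch, at the three breaking bonds side by side. There the calculation gives this state of the molecule: 51% into the stretch of the path in which the bonds change, the electronic energy at B3LYP-D3(BJ)/def2-SVP in the gas phase stands at 79.4 kcal/mol above the minimum at the reactant end of the path; C7-C3 is 1.99 Å long (bond order 0.45), O5-C1 is 2.13 Å long (0.28), C7-C4 is 2.15 Å long (0.37).

Where does the transition state lie? The calculation finds that the transition state comes at 56% of the stretch of the path in which the bonds change. On its position, the blind forecast that the transition state would be late holds: judged by how far the bond changes have come, the transition state is late.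

How high is the top? The calculation gives a barrier of 80.0 kcal/mol in electronic energy above the minimum at the reactant end of the path at B3LYP-D3(BJ)/def2-SVP in the gas phase. A second level on the same geometries gives a barrier of 83.2 kcal/mol in electronic energy above the minimum at the reactant end of the path at ωB97M-V/def2-TZVP//B3LYP-D3(BJ)/def2-SVP in the gas phase. On the height, the blind forecast of 58.0 kcal/mol for the barrier in electronic energy above the minimum at the reactant end of the path at B3LYP-D3(BJ)/def2-SVP in the gas phase came out 22.0 kcal/mol too low.

Do the three bonds go one by one? The calculation marks a midpoint for each of them: O5-C1 is half changed at 37% of the stretch of the path in which the bonds change, C7-C4 is half changed at 43% of that stretch, and C7-C3 is half changed at 47% of that stretch. On the sequence at the carbonyl carbon, the blind forecast that C7-C4 would change before C7-C3 along the path has the numbers leaning in its favour: they put C7-C4 ahead, though not by enough on every measure for a firm call. On the shape of the path, the forecast that the path would run in two stages does not hold: the path has a single stage.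

What remains is the product end, where the three fragments should be looked at for whatever still holds them to one another. There, 98% into the stretch of the path in which the bonds change, the electronic energy at B3LYP-D3(BJ)/def2-SVP in the gas phase stands at 70.0 kcal/mol above the minimum at the reactant end of the path; C7-C3 is 2.55 Å long (bond order 0.07), O5-C1 is 2.56 Å long (0.03), C7-C4 is 2.56 Å long (0.08).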